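Two alcohols meet the same aldehyde, `O=CCF`, and the drawings show what sits on the reacting atoms. In one reaction, `N#Cc1cccc([CH2:1][OH:8])c1.FC[CH:4]=[O:9]>>N#Cc1cccc([CH:1]=[O:8])c1.FC[CH2:4][OH:9]`, the carbon C1 carries a 3-cyanophenyl group, with the cyano group meta to the ring carbon attached to C1. In the other, `c1coc([CH2:1][OH:8])n1.FC[CH:4]=[O:9]>>c1coc([CH:1]=[O:8])n1.FC[CH2:4][OH:9]`, C1 carries an oxazol-2-yl group, joined through the ring carbon that stands between the ring oxygen and the ring nitrogen.

Which bonds are involved? C1 bears O8 and H1, and H8 sits on O8. The aldehyde offers C4 and O9, with fluorine on the neighbouring carbon. H1-C1 and O8-H8 break, while H1-C4 and H8-O9 form. The group that changes stands directly on C1, one end of a breaking bond.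

What should the change do? The forecaster reasoned that C1 would take on partial positive charge as H1 departs. The forecaster argued that a group draining density from C1 would make that departure harder. The forecaster thought that a meta cyano group would leave the ring moderately poor in electrons and that the ring would still offer some delocalization to the forming carbonyl. The forecaster judged that the oxazol-2-yl ring carbon would pull density from C1 more strongly. A second effect was expected from the ring nitrogen: it would attract H8 in the free alcohol and add to the energy needed to reach the transition state. The forecaster concluded that the 3-cyanophenyl member would have the lower barrier, and it guessed a size for the gap.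

The level is ωB97M-V/def2-TZVP//B3LYP-D3(BJ)/def2-SVP in the gas phase, the energies are given in electronic energy and a barrier is counted from the separated molecules, unless something else is named. The blind forecast that the 3-cyanophenyl member would have the lower barrier holds: the barrier in electronic energy above the separated molecules at ωB97M-V/def2-TZVP//B3LYP-D3(BJ)/def2-SVP in the gas phase for the 3-cyanophenyl member, 24.7 kcal/mol, is lower than that for the oxazol-2-yl member, 29.7 kcal/mol. The size of the gap: the blind forecast of 2.0 kcal/mol for the gap by which the 3-cyanophenyl member would lie below the other, both barriers taken in electronic energy above the separated molecules at ωB97M-V/def2-TZVP//B3LYP-D3(BJ)/def2-SVP in the gas phase, came out 3.0 kcal/mol too small. For the one change on C1, the barrier in electronic energy above the separated molecules at ωB97M-V/def2-TZVP//B3LYP-D3(BJ)/def2-SVP in the gas phase of the oxazol-2-yl member lies 5.0 kcal/mol above that of the 3-cyanophenyl member.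

What do the two transition states look like? The bond orders are of Wiberg's kind, in the IAO basis, at B3LYP-D3(BJ)/def2-SVP. The hydrogen on C1 is the one to ask about: H1-C1 and H1-C4 are about equally far along at the transition state of the 3-cyanophenyl member, and H1-C1 and H1-C4 are about equally far along at the transition state of the oxazol-2-yl member.

Then comes H8, the hydrogen on O8: H8-O9 and O8-H8 are about equally far along at the transition state of the 3-cyanophenyl member, and at the transition state of the oxazol-2-yl member, H8-O9 and O8-H8 are about equally far along.

Set side by side, the two members are about the same in the H1-C4 distance, the H8-O9 distance, the H1-C1 distance, the O8-H8 distance, the share of its change in bond order that H1-C4 has made, the share of its change in bond order that H8-O9 has made, the share of its change in bond order that H1-C1 has made and the share of its change in bond order that O8-H8 has made, all at the transition state. As for the place of the saddle point on the path, the transition state is central in both members.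

Where does the step end? With the aldehyde `N#Cc1cccc(C=O)c1` and the alcohol `OCCF` on one side of the pair, and with `O=Cc1ncco1` and that same alcohol on the other, the reaction energy in electronic energy between the separate, relaxed molecules of the two sides at ωB97M-V/def2-TZVP//B3LYP-D3(BJ)/def2-SVP in the gas phase for the oxazol-2-yl member, -1.3 kcal/mol, is higher than that for the 3-cyanophenyl member, -6.1 kcal/mol.

One more pair of barriers remains: the barrier in electronic energy above the separated molecules at B3LYP-D3(BJ)/def2-SVP in the gas phase for the 3-cyanophenyl member, 14.5 kcal/mol, is lower than that for the oxazol-2-yl member, 18.3 kcal/mol.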